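`Oc1cccc([CH:8]=[O:10])c1F.C/[CH:5]=[CH:4]\[N:7]1CCC[C@H]1[C:6](=O)[OH:3]`

Which number is the barrier of this step, when several can be quoted for one saddle point? OrbMol v2, a neural network potential, gave the structures and energies.

Take the drawing. C8 is an aldehyde carbon, doubly bonded to O10 and joined to a benzene ring. The ring carbon next to that attachment bears fluorine, and its neighbour bears a hydroxyl group. C5 carries a methyl group and is doubly bonded to C4. C4 is bonded to N7, the ring nitrogen of proline, and the ring carbon beside N7 bears the acid group, with C6 as its carbon and H3 on O3. The whole step, as drawn, is `Oc1cccc([CH:8]=[O:10])c1F.C/[CH:5]=[CH:4]\[N:7]1CCC[C@H]1[C:6](=O)[OH:3]>>C[C@H:5]([C@H:8](c1cccc(O)c1F)[OH:10])/[CH:4]=[N+:7]1\CCC[C@H]1[C:6](=O)[O-:3]`.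

In the product, C8-C5 is a new bond. O10-H3 forms and H3-O3 breaks. C4-C5 drops to a single bond, N7-C4 rises to a double bond, and O10-C8 drops to a single bond. The product carries a positive formal charge on N7 and a negative one on O3.

Read left to right, it is an addition of a proline enamine to an aldehyde.

How high is the saddle point between these two sides? In which kind of energy, and counted from what?

We fix barriers start at the separated molecules and are given as gas-phase electronic energy, unless said otherwise. In this setting the step has a 3.1 kcal/mol barrier, in electronic energy, above the separated molecules. Only one starting conformer was followed. One correction fitted to DFT is in the numbers, the saddle point lowered by three tenths of a kcal/mol.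

Low modes after Grimme means that each vibration's entropy lies between that of a harmonic oscillator and that of a free rotor, the softer vibrations closer to the rotor, while zero-point energy and enthalpy stay harmonic. With that treatment the step has a 19.0 kcal/mol barrier, in free energy (Grimme, 1 atm), above the separated molecules. Set beside the electronic figure, the barrier, counted from the separated molecules, rises by 15.9 kcal/mol when free energy (Grimme, 1 atm) takes the place of electronic energy.

Now the standard state. The same saddle point carries a 17.1 kcal/mol barrier, in free energy (Grimme, 1 M), above the separated molecules. Put as a shift, the barrier, counted from the separated molecules, rises by 14.0 kcal/mol when free energy (Grimme, 1 M) takes the place of electronic energy.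

What about the zero of the count? The two partners also form a pair, and that gives a second zero. On it the step has a 12.8 kcal/mol barrier, in electronic energy, above the complex of the two partners. Counted from the complex of the two partners the barrier in electronic energy is 9.7 kcal/mol higher than counted from the separated molecules. The free-energy figure is a 13.9 kcal/mol barrier, in free energy (Grimme, 1 atm), above the complex of the two partners.

And the product side? The step has a 1.2 kcal/mol reaction energy, in electronic energy, between the minima at the two ends of the path. The potential stands in for ωB97M-V/def2-TZVPD.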